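Both members run the same step, `C([CH:5]=[O:2])[CH2:3][CH2:8][OH:4]>>[O:4]=[CH2:8].C1[CH:5]([OH:2])[CH2:3]1` for the hydrogen member and `NC[C:5](C[CH2:3][CH2:8][OH:4])=[O:2]>>[O:4]=[CH2:8].NC[C:5]1([OH:2])C[CH2:3]1` for the aminomethyl member. The chain carries a carbonyl group at one end, C5 and O2, and a hydroxyl group at the other, O4 and H4, with the methylene carbons C3 and C8 between them. C3-C5 forms and closes a three-membered ring, O2-H4 forms, C8-C3 breaks and O4-H4 breaks. The reacting atoms form a ring of six atoms at the transition state.

What is changed? The group on C5, and nothing besides. C5 is an atom that receives a new bond and whose oxygen takes up H4.

What would one expect from the structures alone? The forecaster reasoned that a carbonyl carbon bearing hydrogen should accept the bond from C3 with greater readiness than one bearing a carbon group. It reasoned that the aminomethyl group would push electron density toward the carbonyl, and that a ring carbon carrying both a carbon group and an oxygen should be costlier to build. The forecaster thought that the amine might also stabilise the reactant minimum through a contact that would be given up on the way to the transition state.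

How do the two barriers stand? For all energies, barriers are counted from the minimum at the reactant end of the path; unless something else is named they are given in electronic energy, in the gas phase, at ωB97M-V/def2-TZVP//B3LYP-D3(BJ)/def2-SVP. On the order of the members: the blind forecast that the hydrogen member would have the lower barrier holds: the barrier in electronic energy above the minimum at the reactant end of the path at ωB97M-V/def2-TZVP//B3LYP-D3(BJ)/def2-SVP in the gas phase for the aminomethyl member, 67.5 kcal/mol, is higher than that for the hydrogen member, 64.6 kcal/mol. The calculation finds that the barrier in electronic energy above the minimum at the reactant end of the path at ωB97M-V/def2-TZVP//B3LYP-D3(BJ)/def2-SVP in the gas phase of the aminomethyl member lies 2.9 kcal/mol above that of the hydrogen member. On the size of the gap: the blind forecast of 3.0 kcal/mol for the gap by which the hydrogen member would lie below the other, both barriers taken in electronic energy above the minimum at the reactant end of the path at ωB97M-V/def2-TZVP//B3LYP-D3(BJ)/def2-SVP in the gas phase, came out 0.1 kcal/mol too large, which counts as a hit.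

How do the bonds stand at each transition state? For what comes next, the charges are IAO charges and the bond orders are of Wiberg's kind, in the IAO basis, at B3LYP-D3(BJ)/def2-SVP. The calculation finds that at the transition state of the hydrogen member, C3-C5, O2-H4, C8-C3 and O4-H4 are about equally far along, and the transition state of the hydrogen member is central. In the other member O2-H4 is further along than C3-C5 at the transition state of the aminomethyl member, and the transition state of the aminomethyl member is late.

The changed group stands on C5. The calculation gives a C3-C5 distance of 1.87 Å at the transition state of the hydrogen member and a C3-C5 distance of 1.90 Å at the transition state of the aminomethyl member. For the charge on that carbon, the calculation finds that the charge on C5 at the transition state of the aminomethyl member, 0.32 e, is more positive than that at the transition state of the hydrogen member, 0.21 e.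

O2 is bound to C5 and receives H4. Here the calculation finds that O2-H4 at the transition state of the aminomethyl member, 1.09 Å, is shorter than that bond at the transition state of the hydrogen member, 1.16 Å. Elsewhere the two members are about the same in the C8-C3 distance, the charge on C3, the charge on C8, the charge on H4 and the charge on O2, all at the transition state.

Where does the step end? The calculation finds that the reaction energy in electronic energy between the minima at the two ends of the path at ωB97M-V/def2-TZVP//B3LYP-D3(BJ)/def2-SVP in the gas phase for the hydrogen member, 33.2 kcal/mol, is lower than that for the aminomethyl member, 37.6 kcal/mol.

And the O4-H4 distance at the transition state? In this pair the lower barrier in electronic energy above the minimum at the reactant end of the path at ωB97M-V/def2-TZVP//B3LYP-D3(BJ)/def2-SVP in the gas phase goes with the shorter O4-H4 distance at the transition state.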